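Take a look at the step as drawn: `C1[C@H]2[C@H](C)[C@@H]3[C@@H]([C@H]([C@@H]([C@@]2(C(C=1)=O)C)OC(=O)/C(=C\C)C)[C:7](C(=O)C3)=[CH2:6])OC(=O)C[C@](C)(CC)O.C1CCCC[CH:4]1>>C[C@](CC(=O)O[C@@H]1[C@@H]2[C@H](OC(=O)/C(=C\C)C)[C@@]3(C)[C@H]([C@@H]([C@H]1CC([C:7]2[CH2:6][CH:4]1CCCCC1)=O)C)C=CC3=O)(O)CC`. Begin with the neighbours of the reacting atoms. C6 is a methylene carbon, carrying two hydrogens and joined to C7 by a double bond. C7 carries that double bond, a ketone carbonyl carbon and a ring carbon bearing one hydrogen. On the other partner, C4 is the radical carbon of the cyclohexyl radical, a ring carbon with one hydrogen and two ring neighbours.

The drawing shows an addition of a carbon radical at the methylene end of an alkene that bears a carbonyl group.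

What has to change? One bond forms, C6-C4, and nothing breaks as drawn. C6-C7 becomes a single bond. In the product C7 is the carbon with three bonds, the radical centre, right beside the carbonyl group.

So you have two questions about the transition state. How far apart are C6 and C4 there? And how much has C6-C7 stretched? Set the pictures side by side. In the reactant you have C6-C7 of length 1.33 Å at the reactant end of the path. The transition state shows C6-C4 measuring 2.47 Å at the saddle point and a C6-C7 distance of 1.35 Å at the transition state. The product has a C6-C4 distance of 1.55 Å at the path's end and a C6-C7 distance of 1.49 Å at the path's product end.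

Now, how high does the barrier lie, and where does the energy finish? For the energies, gas-phase electronic energy is meant, measured from the complex of both partners. The energies and coordinates were obtained with OrbMol v2, which is a neural network potential. For this step you get a 2.9 kcal/mol barrier. Beyond it stands a reaction energy that comes to -33.1 kcal/mol from start to end of the path. One conformer and arrangement of the partners was followed, and a lower one may exist. The potential approximates ωB97M-V/def2-TZVPD.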